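`C/[CH:5]=[CH:3]/[CH:6]=[CH2:1].C[N:4]=[O:2]`

Six atoms make up the ring in which the bonds change: C1, C6, C3 and C5 from one molecule, N4 and O2 from the other. The carbon partner is `[CH2:1]=[CH:6]/[CH:3]=[CH:5]/C`, a diene with four carbons in a chain and a methyl group at one end, drawn with a trans double bond between C5 and C3. C1 is a methylene end with two hydrogens. C6 and C3 carry one hydrogen each. C5, at the far end of the chain, carries one hydrogen and the methyl group. The other partner is `C[N:4]=[O:2]`, nitrosomethane. Its N4 is double-bonded to O2 and carries a methyl group, and O2 is a bare terminal oxygen.

Two new bonds form in the same step: C5-N4 joins the methyl-bearing end of the diene to nitrogen, and C1-O2 joins the methylene end to oxygen. C3-C6, in the middle of the diene, rises to a double bond. C5-C3 drops to a single bond, C6-C1 drops to a single bond, and N4-O2 drops to a single bond. The approach is endo. No atom is lost on the way.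

The product, `C[C@H:5]1[CH:3]=[CH:6][CH2:1][O:2][N:4]1C`, is a dihydrooxazine: a six-membered ring with oxygen and nitrogen side by side. Going round it, O2 is bonded to N4 and C1. C1 is a ring methylene that keeps its two hydrogens and links O2 to C6. C6 and C3 are the ring's alkene carbons, with one hydrogen each. C5 links C3 to N4 and has become a stereocentre, and the diene's methyl group stays on it, right next to nitrogen. The methyl group of the nitroso partner stays on N4, whose other two neighbours are O2 and C5.

A card of this reaction's class is counted over 34 reactions that we have computed ourselves, each with a path that joins its two ends; each is, as drawn, a hetero-Diels-Alder reaction of a diene with a heterodienophile; all of them are computed here along the path that takes the endo approach, form pairings other than those of a cyclopentadiene, a furan, butadiene, a 1-substituted open-chain diene or a 2-substituted open-chain diene with an aliphatic aldehyde, and have 7 to 9 non-hydrogen atoms in all. Energies are electronic energies at ωB97M-V/def2-TZVP//B3LYP-D3(BJ)/def2-SVP in the gas phase; a barrier counts from the separated molecules. On the card the middle eight tenths of the barriers run from 11.8 kcal/mol to 19.4 kcal/mol, around a median of 13.6 kcal/mol. How far such an estimate carries, the members show: left out in turn and given the median of the others, they are missed by 2.8 kcal/mol on the mean; for 59% of them the estimate lies within two kcal/mol. For this reaction the estimate, the median of the other members, is 13.6 kcal/mol. Calculated, the barrier is 12.4 kcal/mol. Against the card's middle eight tenths this barrier lies inside the span. The estimate missed by 1.2 kcal/mol, too high; that is smaller than the card's mean error of 2.8 kcal/mol. At the saddle point, for C5-N4 eight of ten of the card's reactions have 1.66 Å to 1.97 Å, the card estimates 1.93 Å, and the calculation gives 1.93 Å; for C1-O2 eight of ten of the card's reactions have 2.06 Å to 2.64 Å, the card estimates 2.56 Å, and the calculation gives 2.58 Å. The saddle point is early, judged by how far the bond changes have come.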